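In `OC[C:7]([CH2:1][O:5][CH:6]=[CH2:4])=[CH2:8]` the oxygen O5 links a vinyl group, C6 and C4, to the methylene carbon C1. C1 is bonded to C7, which carries a hydroxymethyl group and a double bond to the terminal methylene C8. The six atoms C1, O5, C6, C4, C8 and C7 can therefore close a ring at the transition state, and in the path considered this ring of six atoms has the boat shape. Going to `OC[C:7](=[CH2:1])[CH2:8][CH2:4][CH:6]=[O:5]`, C4-C8 forms and O5-C1 breaks. In the same step C6-O5 rises to a double bond, C1-C7 rises to a double bond, C4-C6 drops to a single bond and C7-C8 drops to a single bond. The product is an aldehyde that keeps the hydroxymethyl group on C7.

The forecaster reasoned that the chair arrangement of the six atoms would normally be the easier one. It reasoned that a boat should suffer from eclipsing along the two partial bonds and from repulsion between the hydrogen on C6 and the region near C7. The forecaster thought that the hydroxymethyl group would not remove this preference, so the boat barrier was expected to lie somewhat above that of a chair for a plain ether of this type. For the reaction energy, the forecaster argued that a carbon-oxygen single bond and a carbon-carbon pi bond would be exchanged for a carbon-carbon single bond and a stronger carbon-oxygen pi bond. It reasoned that the disubstituted alkene at C7 should help further, which is a mistake because the alkene at C7 is already disubstituted in the reactant, and it expected energy to be released.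

Before any value is quoted the convention has to be fixed: energies are given in electronic energy at ωB97M-V/def2-TZVP//B3LYP-D3(BJ)/def2-SVP in the gas phase, unless something else is named, and a barrier is counted from the reactant at its lowest located minimum. For the boat saddle point the calculation finds a barrier in electronic energy above the reactant at its lowest located minimum at ωB97M-V/def2-TZVP//B3LYP-D3(BJ)/def2-SVP in the gas phase that comes to 36.8 kcal/mol. On the height of the climb, the blind forecast of 35.0 kcal/mol for the barrier in electronic energy above the reactant at its lowest located minimum at ωB97M-V/def2-TZVP//B3LYP-D3(BJ)/def2-SVP in the gas phase was 1.8 kcal/mol too low, which counts as a hit. The blind forecast of -17.0 kcal/mol for the reaction energy in electronic energy between the separate, relaxed molecules of the two sides at ωB97M-V/def2-TZVP//B3LYP-D3(BJ)/def2-SVP in the gas phase was 2.1 kcal/mol too high.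

The same saddle point can be quoted in other kinds of energy. With the zero-point energy, going from electronic energy to electronic energy with zero-point energy at B3LYP-D3(BJ)/def2-SVP in the gas phase lowers the barrier, counted from the reactant at its lowest located minimum, by 1.6 kcal/mol. For the enthalpy, going from electronic energy to enthalpy at B3LYP-D3(BJ)/def2-SVP in the gas phase lowers the barrier, counted from the reactant at its lowest located minimum, by 2.0 kcal/mol. With the harmonic free energy, going from electronic energy to free energy (harmonic, 1 atm) at B3LYP-D3(BJ)/def2-SVP in the gas phase moves the barrier, counted from the reactant at its lowest located minimum, by 0.6 kcal/mol, which counts as about the same. The standard state of a free energy for a dissolved species fixes the concentration to which each species is referred, in place of a reference pressure. With the low modes treated after Grimme and this standard state, the result is a barrier in free energy (low modes after Grimme, 1 M) above the reactant at its lowest located minimum at ωB97M-V/def2-TZVP//B3LYP-D3(BJ)/def2-SVP in the gas phase that comes to 35.9 kcal/mol.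

The starting point of the count is a separate choice. Counted from the end of the path itself, the computed value is a barrier in electronic energy above the minimum at the reactant end of the path at ωB97M-V/def2-TZVP//B3LYP-D3(BJ)/def2-SVP in the gas phase that comes to 37.1 kcal/mol.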